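Question: for the rearrangement `Clc1ccc([C:3]([S:2][CH2:9][CH:1]=[CH2:7])=[CH2:5])cc1>>Clc1ccc([C:3](=[S:2])[CH2:5][CH2:7][CH:1]=[CH2:9])cc1`, how high is the barrier, and how does the number depend on the level at which the energy is taken?

Answer. One bond has to be made and one has to be broken. C5-C7 forms between the two methylene ends of the reactant `[CH2:7]=[CH:1][CH2:9][S:2][C:3](=[CH2:5])c1ccc(Cl)cc1`, and S2-C9 breaks, which frees the allyl carbon from sulfur. The drawn structures show what happens to the other four bonds. C3-S2 rises to a double bond, and C9-C1 rises to a double bond. C5-C3 drops to a single bond, and C1-C7 drops to a single bond. The chlorophenyl group stays on C3 throughout and takes no part in these changes. The product is `[CH2:9]=[CH:1][CH2:7][CH2:5][C:3](=[S:2])c1ccc(Cl)cc1`, a thioketone that carries a butenyl chain. At the saddle point the reacting atoms S2, C3, C5, C7, C1 and C9 form a ring of six atoms, and its shape is a boat.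

The saddle point and the minima on both sides were optimised at B3LYP-D3(BJ)/def2-SVP in the gas phase; each other level is a single point on those structures. Here an energy is needed, and the convention is this: energies are given in electronic energy at B3LYP-D3(BJ)/def2-SVP in the gas phase, unless something else is named, and a barrier is counted from the reactant at its lowest located minimum.

Two things are open. What does the dispersion term do to the barrier? What does the change to the other level do to it?

The shifts come before the barriers. For the dispersion term the calculation finds that at B3LYP-D3(BJ)/def2-SVP, in electronic energy, the D3(BJ) dispersion term lowers the barrier, counted from the reactant at its lowest located minimum, by 2.2 kcal/mol. For the remaining level, set against B3LYP-D3(BJ)/def2-SVP, M06-2X/6-311+G(d,p)//B3LYP-D3(BJ)/def2-SVP raises the barrier, counted from the reactant at its lowest located minimum, by 5.2 kcal/mol, both in electronic energy in the gas phase.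

Now the barriers themselves: keeping the structures of the saddle point and of the minima on both sides as B3LYP-D3(BJ)/def2-SVP gave them, the barrier in electronic energy above the reactant at its lowest located minimum in the gas phase is 22.7 kcal/mol at B3LYP-D3(BJ)/def2-SVP, 24.9 kcal/mol at B3LYP/def2-SVP and 27.9 kcal/mol at M06-2X/6-311+G(d,p).

How does the product side stand against the reactant side? The geometry's own level yields a reaction energy of -6.9 kcal/mol in electronic energy between the separate, relaxed molecules of the two sides at B3LYP-D3(BJ)/def2-SVP in the gas phase. With the dispersion term left out, the computed value is a reaction energy of -6.9 kcal/mol in electronic energy between the separate, relaxed molecules of the two sides at B3LYP/def2-SVP//B3LYP-D3(BJ)/def2-SVP in the gas phase. The third level returns a reaction energy of -4.9 kcal/mol in electronic energy between the separate, relaxed molecules of the two sides at M06-2X/6-311+G(d,p)//B3LYP-D3(BJ)/def2-SVP in the gas phase.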